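`N#C[C:9]([CH:4]=[CH2:3])=[CH2:8].C1CC1[CH:5]=[S:6]`

I start with the ring of six atoms in which the bonds change: C3, C4, C9, C8, C5 and S6. The reaction as drawn is `N#C[C:9]([CH:4]=[CH2:3])=[CH2:8].C1CC1[CH:5]=[S:6]>>N#C[C:9]1=[CH:4][CH2:3][S:6][C@@H:5](C2CC2)[CH2:8]1`. As drawn, from left to right, this step is a hetero-Diels-Alder reaction of a diene with a thiocarbonyl compound. Partner A is `[CH2:3]=[CH:4][C:9](=[CH2:8])C#N`, which bears C3, C4, C8 and C9, and partner B is `[S:6]=[CH:5]C1CC1`, which bears C5 and S6.

Reading the drawing, two bonds have to form: C8-C5 and C3-S6. The six-membered ring closes through these two. C5-S6 drops to a single bond. C8-C9 and C4-C3 drop to single bonds as well, and C9-C4 rises to a double bond. As for the groups, the cyano group stands on C9 and the cyclopropyl group on C5, while C3 and C8 are the two methylene ends of partner A. S6 carries nothing besides C5.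

That leaves me with several questions for the calculation. How long are the two new bonds at the saddle point? Which of them has come further? Which partner gives electrons? How high is the climb, what does each partner pay to bend into shape, and where does the step end?

The transition state here is the exo one. Its optimised structure has C8-C5 at 2.30 Å and C3-S6 at 2.50 Å at the transition state. Those two bonds end up with a C8-C5 distance of 1.54 Å at the product end of the path and a C3-S6 distance of 1.85 Å.

For progress I need a yardstick: by bond order is meant the Wiberg bond order in the IAO basis, by charge the IAO charge, at B3LYP-D3(BJ)/def2-SVP. At the saddle point, the two forming bonds have made 33% of their change in bond order on average at the transition state. Comparing the pair, at the transition state, C3-S6 and C8-C5 are about equally far along, and the structure carries a synchronicity of 0.97 at the transition state. Turning to the bonds of the old skeleton, the structure has a C5-S6 bond order of 1.52 at the transition state and a C9-C4 bond order of 1.26. Along the path the bonds change in one stage, and the saddle point is early.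

Now to the electrons. Among the frontier orbitals, the gap from the HOMO of partner A to the LUMO of partner B at B3LYP-D3(BJ)/def2-SVP, 5.4 eV, is larger than the gap from the HOMO of partner B to the LUMO of partner A at B3LYP-D3(BJ)/def2-SVP, 3.7 eV. In the charges, partner A has given up 0.05 e of charge at the transition state, and partner B has taken up 0.05 e of charge at the transition state.

Next comes the price of the step. Energies are given in electronic energy at ωB97M-V/def2-TZVP//B3LYP-D3(BJ)/def2-SVP in the gas phase and a barrier is counted from the separated molecules, unless something else is named. The calculation gives a barrier of 12.4 kcal/mol at ωB97M-V/def2-TZVP//B3LYP-D3(BJ)/def2-SVP in the gas phase, in electronic energy, above the separated molecules.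

What does the bending cost each partner? Here, the electronic distortion energy of partner A at B3LYP-D3(BJ)/def2-SVP in the gas phase, 14.2 kcal/mol, is larger than that of partner B, 6.2 kcal/mol. The balance against the attraction between them can be read at that same level: the 14.2 kcal/mol of electronic energy to distort partner A, the 6.2 kcal/mol of electronic energy to distort partner B and the electronic interaction energy of -14.2 kcal/mol between them add up to the barrier of 6.2 kcal/mol in electronic energy above the separated molecules at B3LYP-D3(BJ)/def2-SVP in the gas phase.

Where does the step end? The computed answer is a reaction energy of -42.5 kcal/mol at ωB97M-V/def2-TZVP//B3LYP-D3(BJ)/def2-SVP in the gas phase, in electronic energy, between the separate, relaxed molecules of the two sides.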